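`C[C@@H:8]([N+](=O)[O-])/[CH:2]=[CH:7]\[CH:9]=[CH2:5]`

Start with the bonds, class. One bond has to be made, H8-C5, and one has to be given up, H8-C8. Look at the starting molecule with its labels, `C[C@@H:8]([N+](=O)[O-])/[CH:2]=[CH:7]\[CH:9]=[CH2:5]`. H8 sits on C8, the carbon that also carries a methyl group and the nitro group. From C8 a chain of four carbons runs out: C2, C7, C9 and, at the open end, the methylene carbon C5. Where does the hydrogen end up? On C5, as the product `C/[C:8]([N+](=O)[O-])=[CH:2]/[CH:7]=[CH:9]\[CH3:5]` tells you, where C5 has become a methyl carbon.

Now read what the chain does in between. C8-C2 rises to a double bond. C2-C7 drops to a single bond. C7-C9 rises to a double bond. C9-C5 drops to a single bond. The two double bonds have each moved one place toward the nitro-bearing carbon, and the whole change is written as `C[C@@H:8]([N+](=O)[O-])/[CH:2]=[CH:7]\[CH:9]=[CH2:5]>>C/[C:8]([N+](=O)[O-])=[CH:2]/[CH:7]=[CH:9]\[CH3:5]`. You have one molecule on each side and one hydrogen passing from one end of a five-carbon chain to the other.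

Next, a word on how the structures were obtained. The saddle point and the minima on both sides were optimised at B3LYP-D3(BJ)/def2-SVP, and all other levels are single points on those structures. That leaves you with three questions. How high is the barrier at the level of the geometries? What do the other levels give for the same saddle point? And how does each of them differ from the first?

You need a convention to read the energies by: barriers are counted from the reactant at its lowest located minimum; unless something else is named they are given in electronic energy, in the gas phase, at B3LYP-D3(BJ)/def2-SVP. For the barriers, keeping the structures of the saddle point and of the minima on both sides as B3LYP-D3(BJ)/def2-SVP gave them, the barrier in electronic energy above the reactant at its lowest located minimum in the gas phase is 33.5 kcal/mol at B3LYP-D3(BJ)/def2-SVP, 34.7 kcal/mol at B3LYP-D3(BJ)/6-31G(d), 36.8 kcal/mol at M06-2X/6-31G(d), 39.3 kcal/mol at ωB97M-V/def2-TZVP and 39.2 kcal/mol at ωB97X-D/def2-TZVP.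

What about the two sides of the step? At the level of the geometries the calculation gives a reaction energy of -3.6 kcal/mol in electronic energy between the separate, relaxed molecules of the two sides at B3LYP-D3(BJ)/def2-SVP in the gas phase. With the other basis set you get a reaction energy of -4.5 kcal/mol in electronic energy between the separate, relaxed molecules of the two sides at B3LYP-D3(BJ)/6-31G(d)//B3LYP-D3(BJ)/def2-SVP in the gas phase. The next level yields a reaction energy of -3.0 kcal/mol in electronic energy between the separate, relaxed molecules of the two sides at M06-2X/6-31G(d)//B3LYP-D3(BJ)/def2-SVP in the gas phase. Then comes a reaction energy of -0.4 kcal/mol in electronic energy between the separate, relaxed molecules of the two sides at ωB97M-V/def2-TZVP//B3LYP-D3(BJ)/def2-SVP in the gas phase, and the remaining level has a reaction energy of -1.0 kcal/mol in electronic energy between the separate, relaxed molecules of the two sides at ωB97X-D/def2-TZVP//B3LYP-D3(BJ)/def2-SVP in the gas phase.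

Now the shifts against the level of the geometries, in the same order. In electronic energy in the gas phase, the change from B3LYP-D3(BJ)/def2-SVP to B3LYP-D3(BJ)/6-31G(d)//B3LYP-D3(BJ)/def2-SVP raises the barrier, counted from the reactant at its lowest located minimum, by 1.1 kcal/mol. In electronic energy in the gas phase, the change from B3LYP-D3(BJ)/def2-SVP to M06-2X/6-31G(d)//B3LYP-D3(BJ)/def2-SVP raises the barrier, counted from the reactant at its lowest located minimum, by 3.2 kcal/mol. In electronic energy in the gas phase, the change from B3LYP-D3(BJ)/def2-SVP to ωB97M-V/def2-TZVP//B3LYP-D3(BJ)/def2-SVP raises the barrier, counted from the reactant at its lowest located minimum, by 5.8 kcal/mol. In electronic energy in the gas phase, the change from B3LYP-D3(BJ)/def2-SVP to ωB97X-D/def2-TZVP//B3LYP-D3(BJ)/def2-SVP raises the barrier, counted from the reactant at its lowest located minimum, by 5.7 kcal/mol.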